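The reactant `c1ccc([C:2]#[N+:4][CH2-:1])cc1` has a phenyl ring on C2, and N4 stands between C2 and C1, a methylene end with no substituent. As drawn, N4 carries the formal positive charge and C1 the formal negative one, and a triple bond ties C2 to N4. The partner `C[C:9]#[C:7]CC#N` is an alkyne with two different ends: C9 bears a methyl group, and C7 bears a cyanomethyl group, whose cyano group stands one saturated carbon away from the triple bond. Either end of the chain C1, N4, C2 can meet either end of the triple bond, and this gives two orientations.

Path 1 joins C2 to C9 and C1 to C7: `c1ccc([C:2]#[N+:4][CH2-:1])cc1.C[C:9]#[C:7]CC#N>>C[C:9]1=[C:7](CC#N)[CH2:1][N:4]=[C:2]1c1ccccc1`. Path 2 joins C2 to C7 and C1 to C9: `c1ccc([C:2]#[N+:4][CH2-:1])cc1.C[C:9]#[C:7]CC#N>>C[C:9]1=[C:7](CC#N)[C:2](c2ccccc2)=[N:4][CH2:1]1`. Each path forms two carbon-carbon bonds, and the paths differ in which alkyne carbon goes with which end. Both products are five-membered rings holding one nitrogen, a carbon-nitrogen double bond and a carbon-carbon double bond. In `CC1=C(CC#N)CN=C1c1ccccc1` the ring carbon with the methyl group is bonded to the ring carbon with the phenyl ring. In `CC1=C(CC#N)C(c2ccccc2)=NC1` the ring carbon with the cyanomethyl group occupies that place.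

From these structures the forecaster expected C1 to be the nucleophilic end of the first reactant and C2, with its phenyl ring, the electrophilic end, which is probably mistaken, as the nucleophilic end of such a nitrile ylide is usually the nitrile carbon, here C2. The forecaster reasoned that the cyano group should pull only weakly through the saturated carbon. The forecaster thought that this pull would make C9 slightly the more electrophilic alkyne carbon and C7 slightly the more nucleophilic one. On the forecaster's view of the ylide's ends, that bias alone would send C1 toward C9 and C2 toward C7, the pairing of path 2. Against it, the phenyl-bearing C2 would need the less encumbered alkyne carbon, expected to be C9 with its small methyl group. The larger and more flexible cyanomethyl group on C7 should then go opposite the bare C1, the pairing of path 1. In path 2 the phenyl and cyanomethyl groups would be brought together on the same forming bond. The forecaster judged that the electronic differentiation of the alkyne would be weak. The forecaster expected that the demand for room around C2 would outweigh it and that path 1 would have the lower barrier.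

Here the level is ωB97M-V/def2-TZVP//B3LYP-D3(BJ)/def2-SVP in the gas phase, energies are told in electronic energy and a barrier is measured from the separated molecules, save where something else is named. The blind forecast that path 1 would have the lower barrier does not hold: the barrier in electronic energy above the separated molecules at ωB97M-V/def2-TZVP//B3LYP-D3(BJ)/def2-SVP in the gas phase on path 1, 9.3 kcal/mol, and that on path 2, 8.4 kcal/mol, are about the same.

The saddle points themselves come next. The calculation finds C2-C9 at 2.49 Å and C1-C7 at 2.47 Å at the transition state of path 1. The optimised structure on the other route has C2-C7 at 2.45 Å and C1-C9 at 2.46 Å at the transition state of path 2. How far have the forming bonds come at these two points? The bond orders are of Wiberg's kind, in the IAO basis, at B3LYP-D3(BJ)/def2-SVP. At the transition state of path 1, C1-C7 and C2-C9 are about equally far along, and C1-C9 and C2-C7 are about equally far along at the transition state of path 2. Set side by side, the two paths are about the same in the mean share of their change in bond order that the two forming bonds have made and the synchronicity, all at the transition state. On the position along the reaction coordinate, the transition state is early in both paths.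

Back to the energies of the two saddle points: the barrier in electronic energy above the separated molecules at ωB97M-V/def2-TZVP//B3LYP-D3(BJ)/def2-SVP in the gas phase of path 2 and that of path 1 lie 0.9 kcal/mol apart, which counts as about the same. Path 2 and path 1 lie too close to name a winner. Beyond the saddle points lie the two products, and the reaction energy in electronic energy between the separate, relaxed molecules of the two sides at ωB97M-V/def2-TZVP//B3LYP-D3(BJ)/def2-SVP in the gas phase on path 1, -94.6 kcal/mol, is higher than that on path 2, -95.9 kcal/mol. The same two saddle points carry a second pair of barrier values: the barrier in electronic energy above the separated molecules at B3LYP-D3(BJ)/def2-SVP in the gas phase on path 1, 6.3 kcal/mol, is higher than that on path 2, 5.1 kcal/mol.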